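At the saddle point of `C[N:2]=[N+:7]=[N-:9].C[C:1]#[C:8]c1ncco1>>C[n:2]1[n:7][n:9][c:8](-c2ncco2)[c:1]1C`, the reacting atoms form a ring of five: N2, N7 and N9 from the azide, C8 and C1 from the alkyne. Now read the drawing from left to right. The azide `C[N:2]=[N+:7]=[N-:9]` is a chain of three nitrogens with a methyl group on N2, and N9 is the free end of that chain. The alkyne `C[C:1]#[C:8]c1ncco1` carries a methyl group on C1 and an oxazole ring on C8.

As drawn, from left to right, this step is a 1,3-dipolar cycloaddition of an azide to an alkyne.

Two bonds form, N2-C1 and N9-C8, and they close the triazole `C[c:1]1[c:8](-c2ncco2)[n:9][n:7][n:2]1C`, a five-membered ring in which the three nitrogens stand in a row. The methyl groups stay on N2 and C1, and the oxazole ring stays on C8.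

When I read a computed barrier, I want to see the level beside it. How high is the barrier for this ring closure? How much does that number differ from one level to another when the structures stay as they are? And what does the reaction energy come to at each level?

The saddle point and the minima on both sides were optimised at B3LYP-D3(BJ)/def2-SVP, and each of the other levels here is a single point on those structures. Unless something else is named, an energy here is an electronic energy at B3LYP-D3(BJ)/def2-SVP in the gas phase, and a barrier is counted from the complex of the two partners. For the ring closure, the calculation gives a 21.7 kcal/mol barrier in electronic energy above the complex of the two partners at B3LYP-D3(BJ)/def2-SVP in the gas phase. The step as a whole comes with a reaction energy of -70.9 kcal/mol in electronic energy between the minima at the two ends of the path at B3LYP-D3(BJ)/def2-SVP in the gas phase.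

The first single point keeps the basis set of the optimisation. It gives a 22.8 kcal/mol barrier in electronic energy above the complex of the two partners at B3LYP/def2-SVP//B3LYP-D3(BJ)/def2-SVP in the gas phase. Going from B3LYP-D3(BJ)/def2-SVP to B3LYP/def2-SVP//B3LYP-D3(BJ)/def2-SVP, in electronic energy in the gas phase, raises the barrier, counted from the complex of the two partners, by 1.1 kcal/mol. For the whole step, this single point has a reaction energy of -69.1 kcal/mol in electronic energy between the minima at the two ends of the path at B3LYP/def2-SVP//B3LYP-D3(BJ)/def2-SVP in the gas phase.

Next, the functional of the optimisation stays and the basis set changes. The ring closure now needs a 23.5 kcal/mol barrier in electronic energy above the complex of the two partners at B3LYP-D3(BJ)/def2-TZVP//B3LYP-D3(BJ)/def2-SVP in the gas phase. Going from B3LYP-D3(BJ)/def2-SVP to B3LYP-D3(BJ)/def2-TZVP//B3LYP-D3(BJ)/def2-SVP, in electronic energy in the gas phase, raises the barrier, counted from the complex of the two partners, by 1.8 kcal/mol. The whole step comes with a reaction energy of -64.5 kcal/mol in electronic energy between the minima at the two ends of the path at B3LYP-D3(BJ)/def2-TZVP//B3LYP-D3(BJ)/def2-SVP in the gas phase.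

The last single point keeps that basis set and changes the functional. Its numbers for the same structures are a 24.7 kcal/mol barrier in electronic energy above the complex of the two partners at ωB97M-V/def2-TZVP//B3LYP-D3(BJ)/def2-SVP in the gas phase and a reaction energy of -73.8 kcal/mol in electronic energy between the minima at the two ends of the path at ωB97M-V/def2-TZVP//B3LYP-D3(BJ)/def2-SVP in the gas phase. Going from B3LYP-D3(BJ)/def2-SVP to ωB97M-V/def2-TZVP//B3LYP-D3(BJ)/def2-SVP, in electronic energy in the gas phase, raises the barrier, counted from the complex of the two partners, by 3.0 kcal/mol.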